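In `C/[CH:9]=[CH:4]/[CH-:7][N+:6](c1ccccc1Cl)=[CH2:5]>>C[C@@H:9]1[CH2:5][N:6](c2ccccc2Cl)[CH:7]=[CH:4]1`, C9 carries a methyl group and stands at the outer end of the vinyl unit, whose other carbon, C4, is joined to C7. N6 bears an ortho-chlorophenyl group and a formal positive charge, C7 beside it bears a formal negative charge, and C5 is a methylene end doubly bonded to N6. The step drawn here, read from left to right, is a 1,5-electrocyclisation of a C-vinyl azomethine ylide. The product `C[C@H:9]1[CH:4]=[CH:7][N:6](c2ccccc2Cl)[CH2:5]1` is a five-membered ring with one nitrogen atom. C5-C9 forms and closes the ring. N6-C5 drops to a single bond, C4-C9 drops to a single bond, and C7-C4 rises to a double bond. The ortho-chlorophenyl group stays on N6, and the methyl group stays on C9, now a ring carbon.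

Several questions are open. How long is C5-C9 at the saddle point, and how far has it come? Do the bonds of the chain change in the same stretch of the path as the ring closes? Do the methylene end and the methyl-bearing end differ in charge, and does that charge shift on the way to the saddle point?

Charges are IAO charges and bond orders are Wiberg bond orders in the IAO basis, at B3LYP-D3(BJ)/def2-SVP. The saddle point shows a C5-C9 distance of 2.51 Å at the transition state, set beside a C5-C9 distance of 1.55 Å at the product end of the path. In bond order, the new link stands with C5-C9 with a bond order of 0.42 at the transition state, and C5-C9 has covered 30% of the way to its product bond order. The chain at this structure has C7-C4 with a bond order of 1.49, N6-C5 with a bond order of 1.25 and C4-C9 with a bond order of 1.43. The saddle point is early, and along the path the bonds change in one stage.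

The methylene end runs from -0.34 e on C5 at the reactant end of the path to -0.29 e on C5 at the transition state. The methyl-bearing end runs from -0.17 e on C9 at the reactant end of the path to -0.16 e on C9 at the transition state.

How high is the climb to this structure, and where does the step end? Here the level is ωB97M-V/def2-TZVP//B3LYP-D3(BJ)/def2-SVP in the gas phase, energies are told in electronic energy and a barrier is measured from the minimum at the reactant end of the path, save where something else is named. The calculation puts the climb at an 8.7 kcal/mol barrier at ωB97M-V/def2-TZVP//B3LYP-D3(BJ)/def2-SVP in the gas phase, in electronic energy, above the minimum at the reactant end of the path. What does a continuum medium do to this climb? Going from the gas phase to the SMD (solvation model based on density) continuum model of acetonitrile at B3LYP-D3(BJ)/def2-SVP, in electronic energy, moves the barrier, counted from the reactant at its lowest located minimum, by 0.1 kcal/mol: the two values count as about the same. For the other medium, going from the gas phase to the SMD (solvation model based on density) continuum model of toluene at B3LYP-D3(BJ)/def2-SVP, in electronic energy, moves the barrier, counted from the reactant at its lowest located minimum, by 0.1 kcal/mol: the two values count as about the same. The ring-closed product lies at the end of the path, with a -47.5 kcal/mol reaction energy at ωB97M-V/def2-TZVP//B3LYP-D3(BJ)/def2-SVP in the gas phase, in electronic energy, between the minima at the two ends of the path.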